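A: To the forecaster the structures were visible, along with the bonds that change, the level and the medium. To the forecaster no number of the calculation was available.

B: Which structures, then?

A: The step as drawn is `Cc1cc(C2CCCC2)c[n:4][c:3]1[N:1]=[N+:9]=[N-:8]>>Cc1cc(C2CCCC2)c[n:4]2[c:3]1[n:1][n:9][n:8]2`.

B: Read it for me, atom by atom.

A: The azide chain runs N1, N9, N8 and hangs on C3. N4 is the ring nitrogen beside C3. A methyl group stands on the other ring carbon next to C3. A cyclopentyl group stands on the next carbon but one. N4-N8 forms, between the chain end and the ring nitrogen. In the product a five-membered ring of four nitrogens and one carbon shares an edge with the six-membered ring.

A: As drawn, from left to right, this step is an azide-tetrazole ring closure.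

B: What did the forecaster make of that?

A: The forecaster reasoned that the azide stood ready beside N4. It expected that a rotation about the carbon-nitrogen bond and a bending of the azide would bring N8 within bonding distance. The forecaster judged that the two ring substituents should matter only mildly.

B: Where on the path did it put the saddle point?

A: It expected a transition state well before the product, with the forming bond still long and the azide only partly bent. The forecaster concluded that the transition state would be early, and it also guessed a figure for the barrier and a length for N4-N8.

B: Then to the energies. What is the convention?

A: Unless something else is named, an energy here is an electronic energy at ωB97M-V/def2-TZVP on geometries from B3LYP-D3(BJ)/def2-SVP in the gas phase and a barrier is counted from the reactant at its lowest located minimum.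

B: What does a surrounding medium do to the climb?

A: In the computed energies, going from the gas phase to the SMD (solvation model based on density) continuum model of acetonitrile at B3LYP-D3(BJ)/def2-SVP, in electronic energy, lowers the barrier, counted from the reactant at its lowest located minimum, by 2.0 kcal/mol. For the other solvent, going from the gas phase to the SMD (solvation model based on density) continuum model of toluene at B3LYP-D3(BJ)/def2-SVP, in electronic energy, lowers the barrier, counted from the reactant at its lowest located minimum, by 1.2 kcal/mol.

B: And across the functionals?

A: In the calculation, one set of structures, the saddle point and the minima on both sides as optimised at B3LYP-D3(BJ)/def2-SVP, gives a barrier in electronic energy above the reactant at its lowest located minimum in the gas phase of 20.3 kcal/mol at B3LYP-D3(BJ)/def2-SVP, 23.4 kcal/mol at M06-2X/def2-TZVP, 21.6 kcal/mol at ωB97X-D/def2-SVP, 21.6 kcal/mol at ωB97X-D/def2-TZVP and 20.0 kcal/mol at ωB97M-V/def2-TZVP. The blind forecast of 22.0 kcal/mol for the barrier in electronic energy above the reactant at its lowest located minimum at ωB97M-V/def2-TZVP//B3LYP-D3(BJ)/def2-SVP in the gas phase came out 2.0 kcal/mol too high, which counts as a hit.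

B: What lies on the far side of the saddle point?

A: The step as a whole comes to a reaction energy of -6.7 kcal/mol between the reactant and the product, each at its lowest located minimum, in electronic energy at ωB97M-V/def2-TZVP//B3LYP-D3(BJ)/def2-SVP in the gas phase. The path has a single stage.

B: Now the geometry of the saddle point itself.

A: The optimised structure has N4-N8 at 2.00 Å at the transition state. The forecast of 1.95 Å for N4-N8 came out 0.05 Å too short, which counts as a hit. The other end of the path has N4-N8 at 1.35 Å at the product end of the path.

B: What about the electrons?

A: For those, charges are IAO charges and bond orders are Wiberg bond orders in the IAO basis, at B3LYP-D3(BJ)/def2-SVP.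

B: Take the two atoms of the new bond.

A: The path opens with N4 with a charge of -0.31 e at the reactant end of the path and N8 with a charge of -0.14 e. The saddle point carries N4 with a charge of -0.18 e at the transition state and N8 with a charge of -0.08 e.

B: How far have the bonds come by then?

A: The saddle point shows an N4-N8 bond order of 0.44, beside a C3-N1 bond order of 1.16 and an N9-N8 bond order of 2.09. N4-N8 has made 36% of its change in bond order.

B: So what is the character of the saddle point?

A: On its place along the path, the blind forecast that the transition state would be early holds: the transition state is early.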